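The bonds to be made and broken are read from the labelled reaction `CC[N+:6](=[CH2:7])[O-:9].N#C[C:4](C#N)=[CH2:5]>>CC[N:6]1[CH2:7][CH2:5][C:4](C#N)(C#N)[O:9]1`: C7-C5 and O9-C4 are new on the product side, C7-N6 drops to a single bond, and C5-C4 drops to a single bond. As drawn, from left to right, this step is a 1,3-dipolar cycloaddition of a nitrone to an alkene. The left side holds two molecules. The nitrone carries an ethyl group on N6, which bears a formal positive charge and a double bond to the methylene end C7, while O9 bears a formal negative charge on its single bond to N6. Its partner is an alkene of two carbons, the methylene end C5 and C4, which carries two cyano groups. The right side holds one neutral molecule with no formal charges, a five-membered ring that runs N6, C7, C5, C4, O9 and closes back on N6. The orientation as drawn places O9 on the carbon with the two cyano groups and leaves C7 and C5 as neighbouring methylene groups in the ring. C4 ends with four single bonds: to O9, to C5 and to the two cyano carbons. N6 ends with three single bonds, to the ethyl group, C7 and O9. All energies are electronic energies in the gas phase; only the level of the energy changes: the geometries are those of B3LYP-D3(BJ)/def2-SVP; by reaction energy is meant the difference between the separate, relaxed molecules of the two sides. For this step the calculation gives a reaction energy of -24.2 kcal/mol at B3LYP-D3(BJ)/def2-SVP and of -29.4 kcal/mol at ωB97M-V/def2-TZVP: a shift of -5.2 kcal/mol. Among the 482 steps counted for this class, the median shift is -3.8 kcal/mol, with eight of ten between -6.0 kcal/mol and -2.4 kcal/mol; among those counted, this step lies inside that span. For a further step in this class, the class's rule gives its reaction energy at ωB97M-V/def2-TZVP as the one at B3LYP-D3(BJ)/def2-SVP less 3.8 kcal/mol; the margin is 2.2 kcal/mol (how far the span above reaches from its median); the margin tells how well the one level can stand in for the other in this class, not how accurate either is. Applied to this step, the rule turns -24.2 kcal/mol into -28.0 kcal/mol (less 3.8 kcal/mol); at ωB97M-V/def2-TZVP the calculation gives -29.4 kcal/mol, a gap of 1.4 kcal/mol, inside the margin.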